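`[CH:8]#[N+:3][O-:7].c1coc([CH:2]=[O:6])n1`

When the group on C8 changes across five members of one reaction, which other quantity changes along with the barrier?

The hydrogen member is drawn in full as `[CH:8]#[N+:3][O-:7].c1coc([CH:2]=[O:6])n1>>c1coc([C@H:2]2[O:7][N:3]=[CH:8][O:6]2)n1`, and its product is `[CH:8]1=[N:3][O:7][C@H:2](c2ncco2)[O:6]1`. In `[CH:8]#[N+:3][O-:7]`, C8 is joined by a triple bond to N3, N3 carries O7, and the formal charges are plus on N3 and minus on O7. In the aldehyde `[O:6]=[CH:2]c1ncco1`, C2 bears a double bond to O6 and a single bond to a five-membered ring, whose attached carbon has one oxygen and one nitrogen as ring neighbours. Two bonds form: C8-O6 and O7-C2. C8-N3, drawn triple in the reactant, is drawn double in the product, and O6-C2 drops to a single bond. The new ring holds C8, N3, O7, C2 and O6, five atoms in all. At the transition state the reacting atoms form a ring of five atoms in every member.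

All five members share this aldehyde. The change lies in the other reactant alone, on C8. Beside the hydrogen member stand `C=C[C:8]#[N+:3][O-:7]` for vinyl, `C[C:8]#[N+:3][O-:7]` for methyl, `[O-:7][N+:3]#[C:8]Cl` for chloro and `[O-:7][N+:3]#[C:8]Br` for bromo. The group is bonded directly to a reacting atom: C8 is the carbon that takes up the new bond to O6, and it stands two bonds away from O7 through N3. Three groups emerge as drawn. In the vinyl and methyl members a carbon atom is attached to C8, in the chloro and bromo members a halogen atom, and in the hydrogen member a hydrogen atom. In the vinyl member the attached carbon carries a double bond to a methylene end, and in the methyl member it carries three hydrogens.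

How high is the barrier for each group on C8? Unless something else is named, an energy here is an electronic energy at ωB97M-V/def2-TZVP on geometries from B3LYP-D3(BJ)/def2-SVP in the gas phase, and a barrier is counted from the separated molecules. In the calculation, the barrier in electronic energy above the separated molecules at ωB97M-V/def2-TZVP//B3LYP-D3(BJ)/def2-SVP in the gas phase for the vinyl member, 10.4 kcal/mol, is lower than that for the hydrogen member, 15.2 kcal/mol. For the next two members, the barrier in electronic energy above the separated molecules at ωB97M-V/def2-TZVP//B3LYP-D3(BJ)/def2-SVP in the gas phase for the methyl member, 10.0 kcal/mol, and that for the chloro member, 9.3 kcal/mol, are about the same. The remaining reactant, carrying bromine on C8, comes with an 11.1 kcal/mol barrier in electronic energy above the separated molecules at ωB97M-V/def2-TZVP//B3LYP-D3(BJ)/def2-SVP in the gas phase for the bromo member. Across the five members lies a range of 5.9 kcal/mol between the lowest and the highest value of the barrier in electronic energy above the separated molecules at ωB97M-V/def2-TZVP//B3LYP-D3(BJ)/def2-SVP in the gas phase in the series.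

Now the reaction energies. As computed, in rising order of the reaction energy in electronic energy between the separate, relaxed molecules of the two sides at ωB97M-V/def2-TZVP//B3LYP-D3(BJ)/def2-SVP in the gas phase: the chloro member, -45.7 kcal/mol; the bromo member, -42.4 kcal/mol; the vinyl member, -39.7 kcal/mol, and the methyl member, -39.6 kcal/mol, about the same; the hydrogen member, -37.1 kcal/mol. Does the reaction energy go along with the barrier here?

Among the five members, in six of the seven pairs that differ in both, the lower barrier in electronic energy above the separated molecules at ωB97M-V/def2-TZVP//B3LYP-D3(BJ)/def2-SVP in the gas phase goes with the lower reaction energy between the separate, relaxed molecules of the two sides, in the other one with the higher.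

For the bonds themselves, by bond order is meant the Wiberg bond order in the IAO basis, at B3LYP-D3(BJ)/def2-SVP. How far have C8-O6 and O7-C2 come at the transition state? The transition state is early in all five members. C8-O6 stands at 35% of its change in bond order at the transition state of the hydrogen member, and O7-C2 stands at 27% of its change in bond order. Among the members with carbon on C8, C8-O6 and O7-C2 are about equally far along at the transition state of the vinyl member, and at the transition state of the methyl member, C8-O6 and O7-C2 are about equally far along. With a halogen on C8, at the transition state of the chloro member, C8-O6 and O7-C2 are about equally far along, and C8-O6 and O7-C2 are about equally far along at the transition state of the bromo member.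

How long are the two new contacts in each saddle point? The optimised structures have C8-O6 at 1.89 Å and O7-C2 at 2.23 Å at the transition state of the hydrogen member, C8-O6 at 1.92 Å and O7-C2 at 2.16 Å at the transition state of the vinyl member, and C8-O6 at 1.93 Å and O7-C2 at 2.14 Å at the transition state of the methyl member. The halogen members have C8-O6 at 1.95 Å and O7-C2 at 2.21 Å at the transition state of the chloro member, and C8-O6 at 1.93 Å and O7-C2 at 2.19 Å at the transition state of the bromo member. Does the O7-C2 distance at the transition state go along with the barrier?

Among the five members, in four of the five pairs that differ in both, the lower barrier in electronic energy above the separated molecules at ωB97M-V/def2-TZVP//B3LYP-D3(BJ)/def2-SVP in the gas phase goes with the shorter O7-C2 distance at the transition state, in the other one with the longer; in two further pairs the barrier differs though that distance does not.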